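`[CH:1]#[N+:9][NH-:8].CC/[CH:2]=[CH:6]/C`

Five atoms, C1, N9, N8, C6 and C2, form the ring in which the bonds of this step change at the saddle point, and the reaction as drawn is `[CH:1]#[N+:9][NH-:8].CC/[CH:2]=[CH:6]/C>>CC[C@H:2]1[CH:1]=[N:9][NH:8][C@@H:6]1C`. As drawn, from left to right, this step is a 1,3-dipolar cycloaddition of a nitrile imine to an alkene.

The nitrile imine, `[CH:1]#[N+:9][NH-:8]`, is a chain of one carbon and two nitrogens. C1 is its carbon end, drawn with one hydrogen and joined to N9 by a triple bond. N9, the central atom, carries the formal positive charge and bears no hydrogen. N8, at the other end, is joined to N9 by a single bond and carries one hydrogen and the formal negative charge. Hydrogen is the only substituent on this chain. The alkene, `CC/[CH:2]=[CH:6]/C`, has its double bond between C2 and C6, and each of these carbons bears one hydrogen. C2 carries an ethyl group, C6 carries a methyl group, and the two groups stand trans across the double bond as drawn.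

Two bonds form between the molecules. C1-C2 joins the carbon end of the nitrile imine to the carbon with the ethyl group, and N8-C6 joins the nitrogen end to the carbon with the methyl group. C2-C6 drops to a single bond. C1-N9, a triple bond in the nitrile imine, stands as a double bond in the product. The product, `CC[C@H:2]1[CH:1]=[N:9][NH:8][C@@H:6]1C`, is new in its five-membered ring of three carbons and two nitrogens, which carries no formal charge. C2 and C6 are now stereocentres, each with one hydrogen and its alkyl group, in the configurations drawn.

Counted from the separated molecules; in this class two molecules meet at the saddle point; all at B3LYP-D3(BJ)/def2-SVP, geometries and harmonic frequencies too, as ideal gases at 298.15 K and 1 atm each. A Gibbs free energy of activation adds to the electronic barrier the changes in zero-point energy, thermal enthalpy and, times minus the temperature, entropy. This reaction's barrier: 6.4 kcal/mol in electronic energy, 19.0 kcal/mol in free energy; the correction is +12.6 kcal/mol. Two molecules become one unit at the saddle point, so free motion turns into vibration: the entropy term alone comes to +11.9 kcal/mol. 176 reactions counted for the class: a median correction of +13.2 kcal/mol, four in five between +12.5 kcal/mol and +14.3 kcal/mol; here it lies inside that range. Among these reactions a correction of +13.2 kcal/mol brought the electronic barrier to the one in free energy, within a margin of 1.1 kcal/mol, in at least four cases in five. 6.4 kcal/mol plus 13.2 kcal/mol makes 19.6 kcal/mol; computed: 19.0 kcal/mol; the gap, 0.6 kcal/mol, lies inside the margin.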